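The bonds to make and break can be read by their atom labels from the drawn reaction: `CC[N+:5](=[CH2:1])[O-:9].CO[C:2](C)=[CH2:3]>>CC[N:5]1[CH2:1][C@@:2](C)(OC)[CH2:3][O:9]1`. As drawn, from left to right, this step is a 1,3-dipolar cycloaddition of a nitrone to an alkene.

Two molecules stand on the left. The nitrone `[CH2:1]=[N+:5]([O-:9])CC` has a chain of three atoms, C1, N5 and O9: C1 is a methylene end, double-bonded to N5, and O9 is singly bonded to N5. N5 also carries an ethyl group and has the formal plus charge, and O9 has the formal minus charge. The alkene `[CH2:3]=[C:2](C)OC` has its double bond between C2 and C3. C2 carries a methyl group and a methoxy group, and C3 is a methylene end. One molecule stands on the right, `CC[N:5]1[CH2:1][C@@:2](C)(OC)[CH2:3][O:9]1`, a neutral five-membered ring whose atoms, in sequence, are N5, C1, C2, C3 and O9. Two bonds are new: C1-C2 forms, joining the methylene end of the nitrone to the alkene carbon with the two groups, and O9-C3 forms, joining the nitrone oxygen to the methylene end of the alkene. C1-N5 drops to a single bond. C2-C3 drops to a single bond. No drawn bond is lost outright. In the product C2 holds C1, C3, the methyl group and the methoxy group, and it is drawn with one defined configuration.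

By reaction energy is meant the difference between the separate, relaxed molecules of the two sides; the geometries come from B3LYP-D3(BJ)/def2-SVP and stay the same at both levels; the comparison is of electronic energies in the gas phase. From B3LYP/def2-SVP to B3LYP-D3(BJ)/def2-SVP this step's reaction energy goes from -16.0 kcal/mol to -23.1 kcal/mol: the reaction energy shifts by -7.1 kcal/mol. Within the class, over 482 counted steps, shifts run from -9.0 kcal/mol to -6.1 kcal/mol in eight cases of ten, with a median of -7.4 kcal/mol; this step is among those counted and lies inside that span. With a further step of this class in hand, the reaction energy at B3LYP-D3(BJ)/def2-SVP is estimated as the one at B3LYP/def2-SVP less 7.4 kcal/mol, give or take 1.6 kcal/mol, that span's farthest reach from its median; the margin is on the shift between the two levels alone, not on how accurate either level is. Applied to this step, the rule turns -16.0 kcal/mol into -23.4 kcal/mol (less 7.4 kcal/mol); the value computed at B3LYP-D3(BJ)/def2-SVP is -23.1 kcal/mol; the difference, 0.3 kcal/mol, is inside the margin.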